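The forecaster could see the structures, the bonds that change, the level and the medium, and it could see no number of the calculation. The reaction as drawn is `c1ccc(C[S@:8]([S:5][CH3:9])=[O:3])cc1>>[CH2:9]=[S:5].c1ccc(C[S:8][OH:3])cc1`. The step drawn here, read from left to right, is a syn elimination of a thiosulfinate over five centres, giving a thiocarbonyl compound and a sulfenic acid.

Reading the drawing from the left, S8 carries the oxygen O3 and a benzyl group, and it is bonded to S5. S5 carries the methyl carbon C9, and H9 is one of the three hydrogens on that carbon. Three drawn bonds are at stake: H9-O3 forms, H9-C9 breaks and S5-S8 breaks. In the same step, C9-S5 rises to a double bond and S8-O3 drops to a single bond. The reacting atoms O3, S8, S5, C9 and H9 form a ring of five atoms at the transition state. The benzyl group is drawn the same on both sides.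

What can be made of that with no computer at hand? How high is the climb, how long are the two breaking bonds at the top, and where does the top lie on the way from one side to the other?

The forecaster judged H9-C9 to be strong, mistaking the methyl group for an unactivated one, though it is α to sulfur, which activates it somewhat. The forecaster argued that S5-S8 was weak and long next to a carbon-sulfur bond, and that the forming sulfenic acid was a reasonably stable fragment. The forecaster concluded that the barrier should come from the balance of these and committed to one figure. For the geometry, the forecaster pictured H9 in mid-transfer from carbon to oxygen, with H9-C9 stretched and H9-O3 still long. It thought that S5-S8 would have to lengthen a good deal to let the ring close and the double bond build. Both motions should stand about midway, and the thiocarbonyl should be only partly formed. The forecaster concluded that the transition state would be central and neither clearly early nor clearly late.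

Now to the calculation. From here on, energies are given in electronic energy at ωB97M-V/def2-TZVP//B3LYP-D3(BJ)/def2-SVP in the gas phase and a barrier is counted from the minimum at the reactant end of the path, unless something else is named. The overall cost of the step is a reaction energy that comes to 23.0 kcal/mol in electronic energy between the minima at the two ends of the path at ωB97M-V/def2-TZVP//B3LYP-D3(BJ)/def2-SVP in the gas phase. For the climb itself the calculation gives a barrier of 29.8 kcal/mol in electronic energy above the minimum at the reactant end of the path at ωB97M-V/def2-TZVP//B3LYP-D3(BJ)/def2-SVP in the gas phase. The blind forecast of 32.0 kcal/mol for the barrier in electronic energy above the minimum at the reactant end of the path at ωB97M-V/def2-TZVP//B3LYP-D3(BJ)/def2-SVP in the gas phase lies 2.2 kcal/mol over the calculated value.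

Next come the distances. At carbon the optimised structures have H9-C9 measuring 1.10 Å at the reactant end of the path and then H9-C9 measuring 1.43 Å at the transition state. The forecast of 1.35 Å for H9-C9 is 0.08 Å shorter than the calculated value and counts as a hit. Between the two sulfurs the path has S5-S8 measuring 2.22 Å at the reactant end of the path and then S5-S8 measuring 2.57 Å at the transition state. The forecast of 2.65 Å for S5-S8 is 0.08 Å longer than the calculated value and counts as a hit. At oxygen, the new bond shows H9-O3 measuring 1.18 Å and then H9-O3 measuring 0.99 Å at the product end of the path.

The transition state has a single imaginary frequency of 1070i cm-1. Of the stretching of the three forming and breaking bonds in the imaginary mode, H9-C9 makes up 53%, and of the stretching of the three forming and breaking bonds in the imaginary mode, H9-O3 makes up 47%. Of the stretching of the three forming and breaking bonds in the imaginary mode, S5-S8 makes up 0%.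

Bond orders and charges say where the electrons stand, and the charges are IAO charges and the bond orders are of Wiberg's kind, in the IAO basis, at B3LYP-D3(BJ)/def2-SVP. Around the moving hydrogen the calculation finds an H9-O3 bond order of 0.50 at the transition state and an H9-C9 bond order of 0.39. The heavy atoms of the ring show an S5-S8 bond order of 0.42, a C9-S5 bond order of 1.42 and an S8-O3 bond order of 1.09. The bond order of H9-C9 at the transition state, 0.39, and that of S5-S8, 0.42, are about the same.

The charges are worth reading in pairs. The sulfur bearing the oxygen has a charge of 0.93 e on S8 at the reactant end of the path beside a charge of 0.64 e on S8 at the transition state. The oxygen has a charge of -0.79 e on O3 at the reactant end of the path beside a charge of -0.64 e on O3 at the transition state. The moving hydrogen has a charge of 0.17 e on H9 at the reactant end of the path beside a charge of 0.25 e on H9 at the transition state.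

That leaves the question of where the top lies. At the transition state, H9-C9 and H9-O3 are about equally far along, and along the path H9-C9 and H9-O3 change together. H9-O3 has covered 60% of the way to its product bond order at the transition state, and H9-C9 has covered 61% of the way to its product bond order. S5-S8 has covered 54% of the way to its product bond order. The three forming and breaking bonds have made 58% of their change in bond order on average. The path has a single stage. The blind forecast that the transition state would be central holds: the transition state is central.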